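`C[C:6](O[C:5](C)=[C:4](C)C)=[O:3]`

One methyl group sits on C6, one on C5 and two on C4 in the step `C[C:6](O[C:5](C)=[C:4](C)C)=[O:3]>>C[C:6]12O[C:5]1(C)[C:4](C)(C)[O:3]2`. In this step a carbon-carbon bond forms, a carbon-oxygen bond forms, a carbon-carbon double bond becomes a single bond and a carbon-oxygen double bond becomes a single bond; the steps of its class, steps that start from one molecule, taken from a public data set and computed anew, all share this pattern of bonds between the same elements. Membership goes by the changing bonds and by which of them share an atom, not by what else the molecule bears; the largest member has 9 non-hydrogen atoms. The starting material is an enol acetate. C6 is the acetyl carbon, doubly bonded to O3, and the ester oxygen links it to C5. C5 and C4 are the two ends of the carbon-carbon double bond, neither end carries a hydrogen, and C5 is the end that holds the ester oxygen. O3 has C6 as its sole neighbour. C6-C5 forms between the acetyl carbon and the alkene end that carries the ester oxygen. C4-O3 forms between the other alkene end and the carbonyl oxygen. C5-C4 drops to a single bond, and C6-O3 drops to a single bond. At the saddle point C6, C5, C4 and O3 make a ring of four atoms. The product holds two new rings that share the new bond between C6 and C5: a three-membered ring closed through the ester oxygen, and a four-membered ring that contains O3 and C4. C6 now bears two oxygens, a methyl group and C5; C5 bears one oxygen, a methyl group, C6 and C4; C4 bears O3, two methyl groups and C5. On geometries from B3LYP-D3(BJ)/def2-SVP throughout: electronic energies in the gas phase, with barriers from the minimum at the reactant end of the path. This step's barrier reads 78.7 kcal/mol at M06-2X/def2-TZVP and 76.0 kcal/mol at ωB97M-V/def2-TZVP, a move by -2.7 kcal/mol. Eight of ten of the 118 steps of its class computed alike show a move between -2.7 kcal/mol and -0.7 kcal/mol, with a median of -1.8 kcal/mol: this step lies at the lower edge of that span. What to allow for on a next step of this class computed alike: 1.1 kcal/mol around the barrier at M06-2X/def2-TZVP with the class's median added, as in eight of ten or more of these steps. This step's own two misses: 2.7 kcal/mol with nothing added, 0.9 kcal/mol with the median added (76.9 kcal/mol against 76.0 kcal/mol); the second is within the allowance. The 118 steps counted include this step.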